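`C=[C:3](N)/[C:8](=[CH:1]/C)[NH2:5]`

The bond to make is C3-C1 and the bond to break is C8-C3, in the reaction `C=[C:3](N)/[C:8](=[CH:1]/C)[NH2:5]>>C=[C:3](N)[CH:1](C)[C-:8]=[NH2+:5]`. The steps of its class are taken from two public data sets and computed anew: those in which the same pattern of bonds between the same elements forms, breaks and changes in order. So what are you looking at on the left? The reactant is a neutral diene on a chain of five carbons: a methylene end double-bonded to C3, then C3 singly bonded to C8, then C8 double-bonded to C1, and C1 carrying a methyl group and one hydrogen. Each of the two inner carbons of the diene carries an amino group: C3 an unlabelled one, C8 the one whose nitrogen is N5. Where do the two reacting bonds meet? Both share C3, the atom that changes partner, and it takes its methylene end and its amino group along with it. Read the change this way: the whole unit around C3 leaves C8 and lands on the neighbouring carbon, C1. Two further bonds change in order. C8-C1 drops to a single bond, and C8-N5 rises to a double bond. What happens to the hydrogens? None changes place: C1 keeps its one, N5 keeps its two, and the methyl group stays on C1. At the saddle point, three of the four labelled atoms, C1, C3 and C8, form a ring, and C8-N5 lies outside it. And the product? C1 is now a saturated carbon bearing C3 and C8 beside its hydrogen and methyl group, C8 bears only C1 and N5 and a formal negative charge, and N5 bears a formal positive charge. The two formal charges stand on neighbouring atoms joined by that double bond and cancel over the molecule. Geometries from B3LYP-D3(BJ)/def2-SVP; on them electronic energies in the gas phase, barriers from the minimum at the reactant end of the path. This step's barrier reads 71.1 kcal/mol at B3LYP/def2-SVP and 70.9 kcal/mol at B3LYP-D3(BJ)/def2-SVP, a move by -0.2 kcal/mol. In its class, 116 steps computed alike, the same change comes to -0.1 kcal/mol in the median and to between -0.6 kcal/mol and +0.3 kcal/mol in eight of ten: this step lies inside that span. A small median move, -0.1 kcal/mol: what counts on a next step of this class computed alike is the allowance, 0.5 kcal/mol around the barrier at B3LYP/def2-SVP with the median added: it held in eight of ten or more of these steps. This step's own sum, 71.0 kcal/mol, misses its barrier at B3LYP-D3(BJ)/def2-SVP by 0.1 kcal/mol: within the allowance; taken as it is, the barrier at B3LYP/def2-SVP misses that at B3LYP-D3(BJ)/def2-SVP by 0.2 kcal/mol; this step is itself among the 116 steps counted.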